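Two carbon groups flank the reacting atoms in this drawing, a methyl group and a para-methoxyphenyl ring: `COc1ccc([C:1]([N-:9][N+:6]#[C:7]C)=[O:4])cc1>>COc1ccc(-[c:1]2[n:9][n:6][c:7](C)[o:4]2)cc1`. As drawn, from left to right, this step is a ring closure of an N-acyl nitrile imine to a 1,3,4-oxadiazole.

The para-methoxyphenyl ring hangs on C1, the carbonyl carbon. C1 carries a double bond to O4 and a single bond to N9. N9 bears the formal negative charge and is joined to N6, which bears the formal positive charge. N6 is tied to C7 by a triple bond, and C7 carries the methyl group. Read from the oxygen, the reacting atoms make an open chain of five: O4, C1, N9, N6, C7. At one end stands O4, bonded to C1 alone. At the other end stands C7, with the methyl group and N6 as its two neighbours. For a synthetic chemist, those two ends are the place to look. There is one molecule on each side of the arrow, and every atom of the reactant is still there in the product.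

The one bond that forms is C7-O4, and it joins the two ends of the chain, so a ring closes. No bond breaks. The other changes are changes of bond order along the chain. C1-O4 drops to a single bond. N9-C1 rises to a double bond. C7-N6 goes from a triple bond to a double bond. The nitrogen-nitrogen link stays in place between N9 and N6, and both formal charges are gone.

New in the product is the five-membered oxadiazole ring, in which O4 now bears two carbons, C1 and C7, while C1 bears the para-methoxyphenyl ring and C7 bears the methyl group.

In this class one molecule passes through the saddle point; level, geometries and harmonic frequencies: B3LYP-D3(BJ)/def2-SVP; an ideal gas, 298.15 K, 1 atm; barriers count from the reactant at its lowest located minimum. A Gibbs free energy of activation adds to the electronic barrier the changes in zero-point energy, thermal enthalpy and, times minus the temperature, entropy. This reaction's barrier: 6.9 kcal/mol in electronic energy, 7.5 kcal/mol in free energy; the correction is +0.6 kcal/mol. One molecule keeps its translation and nearly all its rotation: the entropy term alone comes to +1.7 kcal/mol. Four in five of 97 counted reactions of the class show a correction from +0.4 kcal/mol to +1.4 kcal/mol, median +0.8 kcal/mol; here it lies inside that range. A margin of 0.6 kcal/mol around the electronic barrier plus 0.8 kcal/mol took in at least four in five of these reactions: keep it for a further reaction. 6.9 kcal/mol plus 0.8 kcal/mol makes 7.7 kcal/mol; computed: 7.5 kcal/mol; the gap, 0.2 kcal/mol, lies inside the margin.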